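On seeing `N[C:6](=[O:3])[CH2:9][N:2]1[CH2:4][CH2:1]1` beside `N[C:6]([O:3][CH2:1][N:2]=[CH2:4])=[CH2:9]`, the forecaster pictured one cyclic shift of electrons through a ring of reacting atoms. The drawn structures say what has to happen. The reactant carries a three-membered ring made of N2, C4 and C1, and N2 is tied through the methylene carbon C9 to the amide carbon C6, which bears O3. In the product O3 is bonded to C1, C4 is bonded to N2 alone, and C9 has left N2. The bond O3-C1 forms, while C4-C1 breaks and C9-N2 breaks. Along with that, N2-C4 rises to a double bond, C6-C9 rises to a double bond, and C6-O3 drops to a single bond.

How costly should that be? The forecaster reasoned that the ring bond between two saturated carbons would be expensive to cut, mistakenly seeing no push from a heteroatom to weaken it, though both carbons are bonded to N2, whose lone pair can help that bond open. It thought the amide oxygen would be a poor nucleophile toward a carbon that has not yet been made receptive. It also argued that letting go of C9-N2 would demand the enol form of the amide, which it judged to be less stable than the carbonyl form. The forecaster concluded that all three changes would cost energy and that none would drive the others, so it expected a barrier above that of ordinary pericyclic steps.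

How should the bonds share the work? The forecaster reasoned that C4-C1 would have to be opened a good way so that C1 could accept O3, so it expected that distance to be long at the saddle point. C9-N2 was expected to be stretched noticeably but to trail the ring bond. With the ring bond going and the new bond to oxygen still forming, the forecaster guessed a central transition state.

Now the optimised geometry. The reacting atoms form a ring of six atoms at the saddle point, and the path runs in one stage. The ring bond starts from a C4-C1 distance of 1.49 Å at the reactant end of the path and the saddle point has a C4-C1 distance of 2.13 Å at the transition state. The forecast of 2.15 Å for C4-C1 came out 0.02 Å too long, which counts as a hit.

What of the bond from the methylene carbon to nitrogen? The calculation finds a C9-N2 distance of 1.45 Å at the reactant end of the path, and at the top of the path a C9-N2 distance of 1.80 Å at the transition state. On this second length, the forecast of 1.90 Å for C9-N2 came out 0.10 Å too long, which counts as a hit.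

The new bond to oxygen is the third to ask about. The saddle point shows an O3-C1 distance of 1.84 Å, against an O3-C1 distance of 1.40 Å at the product end of the path. The vibration that carries the molecule over the top has a single imaginary frequency of 755i cm-1.

How high is the climb? A word on conventions: barriers are counted from the minimum at the reactant end of the path; unless something else is named they are given in electronic energy, in the gas phase, at ωB97M-V/def2-TZVP//B3LYP-D3(BJ)/def2-SVP. The computed profile has a 20.9 kcal/mol reaction energy in electronic energy between the minima at the two ends of the path at ωB97M-V/def2-TZVP//B3LYP-D3(BJ)/def2-SVP in the gas phase. Across the methods, on the geometries optimised at B3LYP-D3(BJ)/def2-SVP, the saddle point's and those of the minima on both sides, the barrier in electronic energy above the minimum at the reactant end of the path in the gas phase comes to 80.2 kcal/mol at B3LYP-D3(BJ)/def2-SVP, 89.6 kcal/mol at M06-2X/def2-TZVP and 89.1 kcal/mol at ωB97M-V/def2-TZVP. As to the height, the blind forecast of 54.0 kcal/mol for the barrier in electronic energy above the minimum at the reactant end of the path at ωB97M-V/def2-TZVP//B3LYP-D3(BJ)/def2-SVP in the gas phase came out 35.1 kcal/mol too low.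

How far have the bonds come at the top? For what comes next, by bond order is meant the Wiberg bond order in the IAO basis, by charge the IAO charge, at B3LYP-D3(BJ)/def2-SVP. For the ring bond, C4-C1 has made 70% of its change in bond order at the transition state, and for the bond to oxygen, O3-C1 has made 50% of its change in bond order. For the bond to nitrogen, C9-N2 has made 41% of its change in bond order. The overall measure is this: on average the three forming and breaking bonds stand at 53% of their change in bond order. Regarding the place of the saddle point on the path, the blind forecast that the transition state would be central holds: the saddle point is central.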